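`C/[C:4](=[CH:6]/N)[CH2:3][CH:7]=O`

Four atoms, C3, C4, C6 and C7, make up the ring of reacting atoms at the saddle point of this step, which is drawn as `C/[C:4](=[CH:6]/N)[CH2:3][CH:7]=O>>C[C:4]([C@H:6](N)[CH:7]=O)=[CH2:3]`. Sorted by what happens to the bonds, this step stands with steps that start from one molecule, from two public data sets, recomputed at one level, in which likewise a carbon-carbon bond forms, a carbon-carbon bond breaks, a carbon-carbon single bond becomes a double bond and a carbon-carbon double bond becomes a single bond. Membership goes by the changing bonds and by which of them share an atom, not by what else the molecule bears; the largest member has 10 non-hydrogen atoms. The reactant is an open chain of four carbons with an aldehyde group at one end and, at the other, an amino group on a carbon-carbon double bond. C7 is the aldehyde carbon, bearing its oxygen and one hydrogen, and it is bonded to the methylene carbon C3. C3 is bonded to C4, which carries a methyl group and stands in a double bond to C6. C6 bears the amino group and one hydrogen. In the step, C7-C6 forms and C3-C7 breaks. C3-C4 rises to a double bond and C4-C6 drops to a single bond. In the product, the aldehyde group stands on C6, which is a stereocentre bearing also the amino group, one hydrogen and C4, and C3 is the methylene end of a double bond to C4. In this class one molecule passes through the saddle point; its barriers here are measured from the minimum at the reactant end of the path, at B3LYP-D3(BJ)/def2-SVP, gas phase, on that level's own geometries and harmonic frequencies. To the electronic barrier is added the change in zero-point energy, the energy that a molecule's vibrations keep even at absolute zero. This step has an electronic barrier of 62.1 kcal/mol; with zero-point energy it stands at 59.4 kcal/mol: a correction of -2.7 kcal/mol. 812 of this class's steps give a median correction of -2.6 kcal/mol; their middle four fifths span -3.5 kcal/mol to -1.4 kcal/mol; the step told here lies inside that range. To estimate a further step of this class, take 2.6 kcal/mol off its electronic barrier and expect to be within 1.2 kcal/mol, as for at least four in five counted steps. What the median correction gives here, 59.5 kcal/mol, misses the computed 59.4 kcal/mol by 0.1 kcal/mol: inside the margin.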